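`CC[N+:1](=[CH2:8])[O-:5].C[N:2]=[CH2:4]`

The ring of reacting atoms at the saddle point has five members, N1, C8, N2, C4 and O5, and the drawn reaction shows which molecule brings which of them: `CC[N+:1](=[CH2:8])[O-:5].C[N:2]=[CH2:4]>>CC[N:1]1[CH2:8][N:2](C)[CH2:4][O:5]1`. The step drawn here, read from left to right, is a 1,3-dipolar cycloaddition of a nitrone to an imine.

Which bonds must change? On the left, N1 carries the ethyl group and a formal positive charge. It is doubly bonded to the methylene carbon C8 and singly bonded to O5, which bears the formal negative charge. In the second molecule, N2 carries the methyl group and is doubly bonded to the methylene carbon C4. Two bonds form, C8-N2 and O5-C4. C8-N1 drops to a single bond, and N2-C4 drops to a single bond. The ring of the product holds all five atoms, with the ethyl group on N1 and the methyl group on N2.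

Where does the geometry come from? The saddle point, exo with methyl as the reference group, and the minima on both sides were optimised at B3LYP-D3(BJ)/def2-SVP. Every other level in this text is a single point on those geometries.

How high is the barrier at the geometry's own level? What follows is electronic energy at B3LYP-D3(BJ)/def2-SVP in the gas phase wherever nothing else is named, with each barrier counted from the separated molecules. For this step the calculation arrives at a 10.6 kcal/mol barrier in electronic energy above the separated molecules at B3LYP-D3(BJ)/def2-SVP in the gas phase.

What do the single points give for the barrier? Taking the levels one functional after another, the first in line brings a 16.0 kcal/mol barrier in electronic energy above the separated molecules at B3LYP/6-31G(d)//B3LYP-D3(BJ)/def2-SVP in the gas phase. Next stands a 10.4 kcal/mol barrier in electronic energy above the separated molecules at M06-2X/6-31G(d)//B3LYP-D3(BJ)/def2-SVP in the gas phase. Then comes a 14.0 kcal/mol barrier in electronic energy above the separated molecules at M06-2X/def2-TZVP//B3LYP-D3(BJ)/def2-SVP in the gas phase. The step also has a 13.7 kcal/mol barrier in electronic energy above the separated molecules at ωB97M-V/def2-TZVP//B3LYP-D3(BJ)/def2-SVP in the gas phase. The final single point brings a 15.7 kcal/mol barrier in electronic energy above the separated molecules at ωB97X-D/def2-TZVP//B3LYP-D3(BJ)/def2-SVP in the gas phase.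

And what separates the two sides of the drawn step? The geometry's own level returns a -23.1 kcal/mol reaction energy in electronic energy between the separate, relaxed molecules of the two sides at B3LYP-D3(BJ)/def2-SVP in the gas phase. The single points, in the order used for the barrier, begin with a -18.8 kcal/mol reaction energy in electronic energy between the separate, relaxed molecules of the two sides at B3LYP/6-31G(d)//B3LYP-D3(BJ)/def2-SVP in the gas phase. Next stands a -33.4 kcal/mol reaction energy in electronic energy between the separate, relaxed molecules of the two sides at M06-2X/6-31G(d)//B3LYP-D3(BJ)/def2-SVP in the gas phase. Then comes a -26.9 kcal/mol reaction energy in electronic energy between the separate, relaxed molecules of the two sides at M06-2X/def2-TZVP//B3LYP-D3(BJ)/def2-SVP in the gas phase. The step also has a -26.7 kcal/mol reaction energy in electronic energy between the separate, relaxed molecules of the two sides at ωB97M-V/def2-TZVP//B3LYP-D3(BJ)/def2-SVP in the gas phase. The final single point brings a -23.5 kcal/mol reaction energy in electronic energy between the separate, relaxed molecules of the two sides at ωB97X-D/def2-TZVP//B3LYP-D3(BJ)/def2-SVP in the gas phase.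

How far does the barrier at each single point stand from the value at the geometry's own level? Beginning in the same order, going from B3LYP-D3(BJ)/def2-SVP to B3LYP/6-31G(d)//B3LYP-D3(BJ)/def2-SVP, in electronic energy in the gas phase, raises the barrier, counted from the separated molecules, by 5.3 kcal/mol. Next, going from B3LYP-D3(BJ)/def2-SVP to M06-2X/6-31G(d)//B3LYP-D3(BJ)/def2-SVP, in electronic energy in the gas phase, moves the barrier, counted from the separated molecules, by 0.2 kcal/mol, which counts as about the same. Then, going from B3LYP-D3(BJ)/def2-SVP to M06-2X/def2-TZVP//B3LYP-D3(BJ)/def2-SVP, in electronic energy in the gas phase, raises the barrier, counted from the separated molecules, by 3.4 kcal/mol. For the next single point, going from B3LYP-D3(BJ)/def2-SVP to ωB97M-V/def2-TZVP//B3LYP-D3(BJ)/def2-SVP, in electronic energy in the gas phase, raises the barrier, counted from the separated molecules, by 3.0 kcal/mol. Finally, going from B3LYP-D3(BJ)/def2-SVP to ωB97X-D/def2-TZVP//B3LYP-D3(BJ)/def2-SVP, in electronic energy in the gas phase, raises the barrier, counted from the separated molecules, by 5.1 kcal/mol.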